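`CS[C:8]1=[CH:11][C@H:6]2[CH:7]=[CH:1][C@:2]1(C)[O:4][C:10]2=O>>CS[c:8]1[c:2](C)[cH:1][cH:7][cH:6][cH:11]1.O=[C:10]=[O:4]`

`C[C@@:2]12[CH:1]=[CH:7][C@@H:6]([C:10](=O)[O:4]1)[CH:11]=[C:8]2C(F)(F)F>>C[c:2]1[cH:1][cH:7][cH:6][cH:11][c:8]1C(F)(F)F.O=[C:10]=[O:4]`

Taken from left to right as drawn, the one reaction is a retro-Diels-Alder loss of carbon dioxide from the bicyclic adduct of a 2-pyrone and an alkyne and so is the other.

The methylthio member and the trifluoromethyl member share one core: a six-membered carbon ring, C1, C2, C8, C11, C6 and C7, spanned between C2 and C6 by a bridge of O4 and the carbonyl carbon C10. That bicyclic molecule stands alone on the left-hand side of each reaction. The right-hand side of each has two molecules: carbon dioxide, and a benzene ring with a methyl group on C2 and the varied group on C8. The bonds change alike in both reactions. C6-C10 breaks and C2-O4 breaks. O4-C10 rises to a double bond in carbon dioxide. C6-C7, C6-C11, C1-C2 and C2-C8, drawn single on the left, gain double-bond character in the benzene ring, and C7-C1 and C11-C8, drawn double on the left, become bonds of that ring. The one group that is changed stands on C8: methylthio in one member, trifluoromethyl in the other. On the left, C8 is bonded to C2, so the group sits next to an atom of the C2-O4 bond, and C8 is two bonds from C6. On the right, the group sits on the ring carbon next to C2.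

Either member's reaction energy is a difference between the separate, relaxed molecules of the two sides: right-hand side less left-hand side; structures are not part of the comparison: reactants and products are the gas-phase ones in both media; what is compared throughout is the electronic reaction energy at B3LYP-D3(BJ)/def2-SVP; a difference of 1.0 kcal/mol or less is too close to call; above that, the lower reaction energy is the more negative or less positive one.

Taken in the gas phase, the reaction energy is -44.6 kcal/mol in the methylthio member's case and -46.7 kcal/mol in the trifluoromethyl member's, so that the trifluoromethyl member lies 2.1 kcal/mol lower.

The reaction energies in a conductor-like polarizable continuum model of toluene are -43.1 kcal/mol (the methylthio member) and -45.1 kcal/mol (the trifluoromethyl member): the trifluoromethyl member is lower in reaction energy by 2.0 kcal/mol.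

The difference, the trifluoromethyl member's reaction energy less the methylthio member's, is what a formal exchange would cost or give: the trifluoromethyl member's reaction forwards together with the methylthio member's backwards.

Between the gas phase and the conductor-like model of toluene the shifts in reaction energy are +1.5 kcal/mol for the methylthio member, +1.6 kcal/mol for the trifluoromethyl member: the difference goes from -2.1 kcal/mol to -2.0 kcal/mol, a change of 0.1 kcal/mol.

In this class, where 326 pairs of 245 reactions are counted, a reaction energy shifts by 1.6 kcal/mol in the median, a difference by 0.1 kcal/mol (sizes only); eight in ten differences change by 0.3 kcal/mol at most; of 247 pairs with a lower member in the gas phase, that member is still the lower in the conductor-like model of toluene in 239, the other one in none, and the call is too close in 8; this pair was itself counted.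

If the pair is a new one of this class, the difference in the gas phase serves as the estimate in the conductor-like model of toluene, to within 0.3 kcal/mol eight times out of ten; the ranking is kept in 239 of 247 ranked pairs; for a single reaction energy the median shift is 1.6 kcal/mol, two times the difference's 0.1 kcal/mol or more; whether the continuum model is right in itself, these counts do not say.

In this pair the difference changes by 0.1 kcal/mol, within the rule's 0.3 kcal/mol; and the trifluoromethyl member keeps the lower reaction energy from the gas phase to the conductor-like model of toluene.

How often such an estimate holds was counted on some computed cases of the class; for further cases it may hold less often.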